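Which bonds change in the rearrangement `COc1ccc([C@@H:1]([CH:6]=[CH2:3])[O:7][C:9]#[N:4])cc1>>COc1ccc(/[CH:1]=[CH:6]\[CH2:3][N:4]=[C:9]=[O:7])cc1`, and how high is the barrier of this step?

N4-C3 forms and O7-C1 breaks. These are the two bonds that appear or vanish; every other change is a change of order along the chain that links them. Start from the reactant as drawn. C1 is a stereocentre and bears a hydrogen, the benzene ring with its methoxy group, O7 and the vinyl group made of C6 and C3. O7 is the oxygen of the cyanate group: it is bonded to C9, and C9 is joined to N4 by a triple bond. Read along the connections, the atoms N4, C9, O7, C1, C6 and C3 make an open chain of six atoms, and its two ends, N4 and C3, are the atoms of the new bond. C3 is the terminal methylene carbon of the vinyl group, so the three-carbon unit C1, C6, C3 changes its point of attachment from one end to the other. The cyanate unit turns over as well: its link to that carbon unit passes from the oxygen end to the nitrogen end.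

Now the remaining bonds. C9-O7 rises to a double bond. C1-C6 rises to a double bond and C6-C3 drops to a single bond, so the carbon-carbon double bond shifts by one position. N4-C9 drops to a double bond, and C9 then stands between two double bonds: this is the isocyanate group of `COc1ccc(/[CH:1]=[CH:6]\[CH2:3][N:4]=[C:9]=[O:7])cc1`. In the product C1 bears the ring, one hydrogen and the double bond to C6, so the stereocentre is gone. The new double bond is drawn cis, with the ring and C3 on the same side. No hydrogen moves, and the ring and its methoxy group stand unchanged.

The height of this passage takes a calculation.

Each number in a solvent rests on single points at the gas-phase geometries, in electronic energy at B3LYP-D3(BJ)/def2-SVP, and is set against the gas phase; the barrier is counted from the minimum at the reactant end of the path; up to 0.5 kcal/mol counts as about the same.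

The calculation gives the rearrangement a barrier of 8.9 kcal/mol in the gas phase.

At the saddle point of this step the reacting atoms form a ring of six atoms: C1, C6, C3, N4, C9 and O7.

The conductor-like model lowers the barrier by 3.6 kcal/mol in acetonitrile and lowers it by 1.9 kcal/mol in toluene.

SMD lowers the barrier by 4.1 kcal/mol in acetonitrile and lowers it by 2.2 kcal/mol in toluene.

The conductor-like model and SMD lie within 0.5 kcal/mol of each other in the barrier, for each solvent.

The charges are IAO charges.

The labelled atoms are C1, C6 and C3 of the three-carbon unit and O7, C9 and N4 of the cyanate group; at them N4-C3 forms, O7-C1 breaks, C9-O7 and C1-C6 rise to double bonds, N4-C9 drops to a double bond and C6-C3 drops to a single bond.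

At the transition state the labelled atoms bear 0.15 e more charge, signs aside, than at the reactant end of the path.

Take 100 steps computed alike whose labelled atoms bear over 0.10 e more charge, signs aside, at the transition state: acetonitrile in the conductor-like model lowers the barrier in 64 of them, leaves it about the same in 20 and raises it in 16; this step is among the 64 with the lower barrier; in SMD acetonitrile lowers this step's barrier.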